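`CC(=O)c1ccc([C:6]2=[C:2](Cl)[C:3](=[O:10])[C:7](=[O:8])[O:4]2)cc1>>CC(=O)c1ccc([C:6]([C:2](Cl)=[C:3]=[O:10])=[O:4])cc1.[C-:7]#[O+:8]`

`CC(=O)N(C)[C:6]1=[C:2](Cl)[C:3](=[O:10])[C:7](=[O:8])[O:4]1>>CC(=O)N(C)[C:6]([C:2](Cl)=[C:3]=[O:10])=[O:4].[C-:7]#[O+:8]`

One class holds both reactions shown: taken from left to right as drawn, either one is a loss of carbon monoxide from a furan-2,3-dione to an alpha-oxoketene.

The 4-acetylphenyl member and the acetyl(methyl)amino member both start on the left-hand side from a five-membered ring with one ring oxygen, two neighbouring carbonyl groups and one chlorine. Read round that ring: O4 is bonded to C7, which carries O8; C7 is bonded to C3, which carries O10; C3 is bonded to C2, which carries the chlorine; C2 is double-bonded to C6; and C6 is bonded to O4. The right-hand side of each member holds two molecules: an open chain in which C6 carries O4 and is bonded to C2, with C2 bonded to C3 and C3 carrying O10; and carbon monoxide, made of C7 and O8.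

Two bonds break, O4-C7 and C7-C3, and the ring is gone with them. Between the atoms that were apart on the left-hand side, no new bond forms. O4-C6 rises to a double bond, C3-C2 rises to a double bond, and C2-C6 drops to a single bond. C7-O8, drawn double on the left-hand side, is drawn triple on the right-hand side.

The one changed group stands on C6, an atom whose bonds change, on both sides of each reaction. In the 4-acetylphenyl member, C6 carries a carbon of a benzene ring that has an acetyl group at the para position. In the acetyl(methyl)amino member, C6 carries a nitrogen bearing a methyl group and an acetyl group.

What is compared throughout is the electronic reaction energy in the gas phase; either member's reaction energy is a difference between the separate, relaxed molecules of the two sides: right-hand side less left-hand side; structures are not part of the comparison: reactants and products are those optimised at B3LYP-D3(BJ)/def2-SVP for both levels; reaction energies are ranked with their signs, the more negative being the lower, and not ranked at 1.0 kcal/mol or less apart.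

At M06-2X/def2-TZVP, 21.5 kcal/mol is computed as the reaction energy of the 4-acetylphenyl member, 14.5 kcal/mol as that of the acetyl(methyl)amino member; the difference comes to 7.0 kcal/mol, and the lower value belongs to the acetyl(methyl)amino member.

The reaction energies at ωB97M-V/def2-TZVP are 20.1 kcal/mol (the 4-acetylphenyl member) and 13.4 kcal/mol (the acetyl(methyl)amino member), so that the acetyl(methyl)amino member lies 6.7 kcal/mol lower.

The difference, the acetyl(methyl)amino member's reaction energy less the 4-acetylphenyl member's, is what a formal exchange would cost or give: the acetyl(methyl)amino member's reaction forwards together with the 4-acetylphenyl member's backwards.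

Putting ωB97M-V/def2-TZVP in place of M06-2X/def2-TZVP shifts the 4-acetylphenyl member's reaction energy by -1.4 kcal/mol and the acetyl(methyl)amino member's by -1.1 kcal/mol; the difference reads -7.0 kcal/mol at M06-2X/def2-TZVP and -6.7 kcal/mol at ωB97M-V/def2-TZVP and so changes by 0.3 kcal/mol.

For 345 pairs from 238 reactions of the class, this change of level shifts a reaction energy by 0.6 kcal/mol and the difference within a pair by 0.2 kcal/mol, median sizes; in eight pairs out of ten the difference changes by at most 0.7 kcal/mol; of 197 pairs with a lower member at M06-2X/def2-TZVP, that member is still the lower at ωB97M-V/def2-TZVP in 184, the other one in none, and the call is too close in 13; that count includes this pair.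

If the pair is a new one of this class, the difference at M06-2X/def2-TZVP serves as the estimate at ωB97M-V/def2-TZVP, to within 0.7 kcal/mol eight times out of ten; the ranking is kept in 184 of 197 ranked pairs; the 0.2 kcal/mol of a difference compares with 0.6 kcal/mol for a reaction energy on its own: at least double; the accuracy of either level is not what these counts test.

In this pair the difference changes by 0.3 kcal/mol, within the rule's 0.7 kcal/mol; the ranking is the same both times: the acetyl(methyl)amino member lies lower at M06-2X/def2-TZVP and at ωB97M-V/def2-TZVP.

How often such an estimate holds was counted on some computed cases of the class; for further cases it may hold less often.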